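`c1cncc([C@@H:4]([C:5]#[CH:7])[O:9][CH:8]=[CH2:1])c1`

C4 is the carbon to look at in `c1cncc([C@@H:4]([C:5]#[CH:7])[O:9][CH:8]=[CH2:1])c1>>c1cncc([CH:4]=[C:5]=[CH:7][CH2:1][CH:8]=[O:9])c1`. It carries a hydrogen, a six-membered ring with one nitrogen in it, a terminal alkyne through C5, and the ether oxygen O9. The other partner of O9 is C8, the inner carbon of a vinyl group whose outer end is the methylene C1. The alkyne ends in C7, a carbon with one hydrogen. Read along the chain and the atoms run C1, C8, O9, C4, C5, C7: a double bond at one end, a triple bond at the other, and the single bond O9-C4 in the middle. The two end atoms, C1 and C7, share no bond as drawn on the left. On the product side they do: C7 holds the methylene C1, and C1 holds C8, now the carbon of an aldehyde whose oxygen is O9. C4, C5 and C7 make up an allene, with C5 in the middle and the nitrogen ring still on C4. So the oxygen has parted from C4 and stayed on C8, and the outer end of the vinyl group has become joined to the tip of the alkyne. One bond forms and one breaks, and the other four bonds of the chain change their order. No hydrogen moves from one carbon to another, and no atom of the nitrogen ring carries a label. At the saddle point the reacting atoms C1, C8, O9, C4, C5 and C7 form a ring of six atoms. What does it cost to reach it?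

Each number in a solvent rests on single points at the gas-phase geometries, in electronic energy at B3LYP-D3(BJ)/def2-SVP, and is set against the gas phase; the barrier is counted from the minimum at the reactant end of the path; up to 0.5 kcal/mol counts as about the same. For this reshuffling of the chain the calculation finds a barrier of 23.0 kcal/mol in the gas phase. The conductor-like model lowers the barrier by 0.6 kcal/mol in acetonitrile and lowers it by 0.3 kcal/mol in toluene: the second counts as about the same as in the gas phase. SMD lowers the barrier by 0.9 kcal/mol in acetonitrile and lowers it by 0.9 kcal/mol in toluene. The two continuum models part most for toluene: SMD gives a barrier 0.6 kcal/mol lower than the conductor-like model. By charge is meant the IAO charge. The labelled atoms are C1 and C8 of the vinyl group, the ether oxygen O9, C4 with its nitrogen ring, and C5 and C7 of the alkyne; at them C1-C7 forms, O9-C4 breaks, C8-O9 and C4-C5 each rise to a double bond, C1-C8 drops to a single bond, and C5-C7 goes from triple to double. At the transition state the labelled atoms bear about as much charge, signs aside, as at the reactant end of the path. Of every 100 steps computed alike whose labelled atoms bear about as much charge, signs aside, at the transition state, acetonitrile in the conductor-like model lowers the barrier in 51, leaves it about the same in 33 and raises it in 16: this step is one of the 51 with the lower barrier; in SMD acetonitrile lowers this step's barrier.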